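Bonds to make and break, starting from `C=C/[CH:7]=[N+:3](/C)[CH2-:8]` and `C/[CH:5]=[CH:9]\CC#N`: two new carbon-carbon bonds have to form between the ends of the dipole and the two alkene carbons. In the dipole, C7 carries the vinyl group, C8 is the methylene end, and N3 stands between them with its methyl group. In the alkene, C5 carries the methyl group and C9 the cyanomethyl group. C7-N3 drops to a single bond. C5-C9 drops to a single bond. Every product has a ring of five atoms: N3, C7, C8, C5 and C9.

The fork comes in two places. One is the pairing of the ends: C7 can bond to C5 and C8 to C9, or C7 can bond to C9 and C8 to C5. The other is the shape of the transition state, endo or exo, with the methyl group on the alkene as the reference group. That makes four paths. Path 1 forms C7-C5 and C8-C9 through an endo transition state and ends at `C=C[C@H:7]1[C@H:5](C)[C@H:9](CC#N)[CH2:8][N:3]1C`. Path 2 forms the same two bonds through an exo transition state and ends at `C=C[C@@H:7]1[C@H:5](C)[C@H:9](CC#N)[CH2:8][N:3]1C`. Path 4 forms C7-C9 and C8-C5 through an exo transition state and ends at `C=C[C@@H]1[C@H](CC#N)[C@H](C)CN1C`. Path 3 forms those two bonds through an endo transition state and ends at `C=C[C@H]1[C@H](CC#N)[C@H](C)CN1C`.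

Open questions. How far has each new bond come at its transition state? Which pairing and which shape has the lowest barrier, and is there a clear answer at all? Does anything go along with the barrier?

A note for later: the bond orders are of Wiberg's kind, in the IAO basis and the charges are IAO charges, at B3LYP-D3(BJ)/def2-SVP.

Path 1 comes up for a look at its two new bonds. C7-C5 at the transition state of path 1, 2.43 Å, is longer than C8-C9, 2.32 Å. And how far along is each one? C8-C9 and C7-C5 are about equally far along at the transition state of path 1. Path 2 has the same pair in its exo form, and there C8-C9 at the transition state of path 2, 2.32 Å, is shorter than C7-C5, 2.55 Å. Now the other pairing. On the exo side, C7-C9 at the transition state of path 4, 2.63 Å, is longer than C8-C5, 2.29 Å. On the endo side, C7-C9 at the transition state of path 3, 2.55 Å, is longer than C8-C5, 2.23 Å. Where on the reaction coordinate do these saddle points stand? The transition state is early in all four paths.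

What about the methylene carbon in each of them? Paths 1 and 2 have C8 with a charge of -0.26 e at the transition state of path 1 and C8 with a charge of -0.27 e at the transition state of path 2. Paths 4 and 3 have C8 with a charge of -0.25 e at the transition state of path 4 and C8 with a charge of -0.24 e at the transition state of path 3.

Now the energies, all from one common zero. For these notes, here the level is ωB97M-V/def2-TZVP//B3LYP-D3(BJ)/def2-SVP in the gas phase, energies are told in electronic energy and a barrier is measured from the separated molecules, save where something else is named. Setting the four paths side by side, in rising order of the barrier in electronic energy above the separated molecules at ωB97M-V/def2-TZVP//B3LYP-D3(BJ)/def2-SVP in the gas phase: path 4, 0.0 kcal/mol, and path 2, 0.3 kcal/mol, about the same; path 3, 1.4 kcal/mol, and path 1, 1.5 kcal/mol, about the same. The whole spread in the calculation is a range of 1.5 kcal/mol between the lowest and the highest value of the barrier in electronic energy above the separated molecules at ωB97M-V/def2-TZVP//B3LYP-D3(BJ)/def2-SVP in the gas phase in the series.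

What about the two exo paths? The barrier in electronic energy above the separated molecules at ωB97M-V/def2-TZVP//B3LYP-D3(BJ)/def2-SVP in the gas phase of path 4 and that of path 2 lie 0.3 kcal/mol apart, which counts as about the same. For this pair, path 4 and path 2 lie too close to name a winner. Path 4 set against path 1 comes next: the barrier in electronic energy above the separated molecules at ωB97M-V/def2-TZVP//B3LYP-D3(BJ)/def2-SVP in the gas phase of path 4 lies 1.5 kcal/mol below that of path 1. Path 4 set against path 3: the barrier in electronic energy above the separated molecules at ωB97M-V/def2-TZVP//B3LYP-D3(BJ)/def2-SVP in the gas phase of path 4 lies 1.4 kcal/mol below that of path 3.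

For comparison, here are the barriers from the method used for the geometries. Path 1 has a barrier of -1.6 kcal/mol in electronic energy above the separated molecules at B3LYP-D3(BJ)/def2-SVP in the gas phase on path 1. Path 2 has a barrier of -3.2 kcal/mol in electronic energy above the separated molecules at B3LYP-D3(BJ)/def2-SVP in the gas phase on path 2. Path 4 has a barrier of -3.1 kcal/mol in electronic energy above the separated molecules at B3LYP-D3(BJ)/def2-SVP in the gas phase on path 4. Path 3 has a barrier of -2.3 kcal/mol in electronic energy above the separated molecules at B3LYP-D3(BJ)/def2-SVP in the gas phase on path 3.

Last, the four products against the starting molecules. Going through them, in rising order of the reaction energy in electronic energy between the separate, relaxed molecules of the two sides at ωB97M-V/def2-TZVP//B3LYP-D3(BJ)/def2-SVP in the gas phase: path 1, -70.0 kcal/mol, and path 3, -70.0 kcal/mol, about the same; path 2, -68.9 kcal/mol, and path 4, -68.7 kcal/mol, about the same. Does the reaction energy go along with the barrier here? Among the four paths, in every pair that differs in both, the lower barrier in electronic energy above the separated molecules at ωB97M-V/def2-TZVP//B3LYP-D3(BJ)/def2-SVP in the gas phase goes with the higher reaction energy between the separate, relaxed molecules of the two sides.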